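In the drawing `CC[S@@:7](=O)[O:3][C:1](C)(C)[C:2]#[CH:5]>>CC[S@:7](=O)([CH:5]=[C:2]=[C:1](C)C)=[O:3]`, the sulfur S7 carries an ethyl group and a doubly bonded oxygen, and through its singly bonded oxygen O3 it is tied to C1, a carbon bearing two methyl groups and an alkyne. As drawn, from left to right, this step is a [2,3] rearrangement of a propargyl sulfinate to an allenyl sulfone. The molecule on the left is an open chain of S7, O3, C1, C2 and C5, with a triple bond between C2 and C5 and one hydrogen on C5. There, S7 has three neighbours: the ethyl carbon and the two oxygens. The molecule on the right is a sulfone: S7 has four neighbours, namely two doubly bonded oxygens, the ethyl carbon and C5. Its carbon part is an allene, in which two double bonds link C5, C2 and C1, with the hydrogen on C5 and the two methyl groups on C1. The new bond on the product side is C5-S7, which joins the two ends of the chain. The bond that is gone is C1-O3, and O3 has no link to carbon on the right. O3-S7 rises to a double bond. C2-C1 also rises to a double bond, and C5-C2 drops to a double bond. By reaction energy is meant the difference between the reactant and the product, each at its lowest located minimum; the energies are electronic, in the gas phase; only the level of the energy changes: the geometries are those of B3LYP-D3(BJ)/def2-SVP. This step's reaction energy reads -11.5 kcal/mol at M06-2X/def2-TZVP and -13.5 kcal/mol at ωB97M-V/def2-TZVP, a shift of -2.0 kcal/mol. Over 78 counted steps of this class, the shift has a median of -3.1 kcal/mol, eight of ten from -3.6 kcal/mol to -2.5 kcal/mol; among those counted, this step lies over that span. For a further step in this class, the reaction energy at ωB97M-V/def2-TZVP is estimated as the one at M06-2X/def2-TZVP less 3.1 kcal/mol, with a margin of 0.6 kcal/mol, as far as that span reaches from the median; that margin is on the change of level alone. Applied to this step, the rule turns -11.5 kcal/mol into -14.6 kcal/mol (less 3.1 kcal/mol); at ωB97M-V/def2-TZVP the calculation gives -13.5 kcal/mol, 1.1 kcal/mol away, outside the margin.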